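Study notes on one boron shift. The forecaster could see the drawn structures and the bonds that change, and it could see no energy, length or bond order from the calculation. The step as drawn: `COC(=O)c1ccc(/[CH:4]=[CH:7]/[CH2:8][B:3](Cl)Cl)cc1>>COC(=O)c1ccc([C@H:4]([CH:7]=[CH2:8])[B:3](Cl)Cl)cc1`. The step drawn here, read from left to right, is a 1,3-borotropic shift of an allylboron compound.

Reading the drawing comes next. B3 carries two chlorines and starts on the methylene end C8. C7 and C4 share the drawn double bond, and C4 carries the benzene ring with the ester group para to it. Across the arrow B3-C4 forms and B3-C8 breaks, while C8-C7 rises to a double bond and C7-C4 drops to a single bond. The boron ends up on the benzylic carbon, and the alkene ends up terminal.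

Now the forecaster's line of thought. It reasoned that the two chlorines would make the boron strongly Lewis acidic. The forecaster pictured the empty boron orbital taking up the pi electrons of the C4-C7 double bond. That acidity should keep the barrier down. The forecaster judged that the lost conjugation of the alkene with the arene and the new benzylic carbon-boron bond would roughly balance. It argued that the forming and breaking bonds would be near-equivalent partners. The forecaster concluded that the transition state would be central. Both boron-carbon distances should be stretched there. The forming B3-C4 should stay slightly longer than the breaking B3-C8 because C4 would be the more substituted carbon.

Geometry now, starting with the bond that forms. The optimised saddle point has B3-C4 measuring 1.76 Å at the transition state, set against B3-C4 measuring 1.58 Å at the product end of the path. The blind forecast of 2.20 Å for B3-C4 at the transition state came out 0.44 Å too long.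

Then the bond that breaks. Its story runs from B3-C8 measuring 1.57 Å at the reactant end of the path to B3-C8 measuring 1.90 Å at the transition state. The forecast of 2.10 Å for B3-C8 came out 0.20 Å too long. Side by side, B3-C8 at the transition state, 1.90 Å, is longer than B3-C4, 1.76 Å. The forecast that B3-C4 would stay slightly longer than B3-C8 does not hold.

Next come the electrons. By bond order is meant the Wiberg bond order in the IAO basis, by charge the IAO charge, at B3LYP-D3(BJ)/def2-SVP. The two boron-carbon bonds stand at a B3-C4 bond order of 0.62 at the transition state and a B3-C8 bond order of 0.52. The allyl frame between them shows a C8-C7 bond order of 1.35 and a C7-C4 bond order of 1.16. Worth keeping the charges beside their starting values too. Boron goes with a charge of 0.19 e on B3 at the reactant end of the path and a charge of 0.14 e on B3 at the transition state. The carbon it leaves has a charge of -0.40 e on C8 at the reactant end of the path and a charge of -0.30 e on C8 at the transition state. The carbon it joins has a charge of -0.14 e on C4 at the reactant end of the path and a charge of -0.19 e on C4 at the transition state.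

How far have the bonds come at that point? B3-C4 has made 65% of its change in bond order, and B3-C8 has made 48% of its change in bond order. At the transition state, B3-C4 is further along than B3-C8. The calculation also has a synchronicity of 0.85 at the transition state, and the path has a single stage. On average the two forming and breaking bonds stand at 56% of their change in bond order at the transition state. The blind forecast that the transition state would be central holds: the saddle point is central.

Energies close these notes. The level is ωB97M-V/def2-TZVP//B3LYP-D3(BJ)/def2-SVP in the gas phase and the energies are given in free energy (harmonic, 1 M), unless something else is named; a barrier is counted from the minimum at the reactant end of the path. For the whole step the calculation gives a 4.6 kcal/mol reaction energy in free energy (harmonic, 1 M) between the minima at the two ends of the path at ωB97M-V/def2-TZVP//B3LYP-D3(BJ)/def2-SVP in the gas phase. At this level and between these minima, the step is more uphill than the rough balance the forecaster expected. The climb itself comes out as a barrier of 24.4 kcal/mol in free energy (harmonic, 1 M) above the minimum at the reactant end of the path at ωB97M-V/def2-TZVP//B3LYP-D3(BJ)/def2-SVP in the gas phase. The blind forecast of 22.0 kcal/mol for the barrier in free energy (harmonic, 1 M) above the minimum at the reactant end of the path at ωB97M-V/def2-TZVP//B3LYP-D3(BJ)/def2-SVP in the gas phase came out 2.4 kcal/mol too low.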